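Look at the reaction as drawn, `C[C:5](/[CH:7]=[CH:1]\[CH:6]=[C:10](\c1cccnc1)[CH:9]=[CH2:11])=[CH2:3]>>C/[C:5]1=[CH:7]/[CH:1]=[CH:6]\[C:10](c2cccnc2)=[CH:9]/[CH2:11][CH2:3]1`, and start with the groups. What sits on or next to the atoms that react? A methyl group sits on C5, and C5 is bonded to the methylene end C3. A pyridine ring sits on C10, and C10 is joined through C9 to the other methylene end, C11. What has to change? The new bond is C11-C3. The product is a ring of eight carbon atoms. Along the chain, C5-C3, C1-C7, C10-C6 and C11-C9 each drop to a single bond, while C7-C5, C6-C1 and C9-C10 each rise to a double bond.

The step drawn here, read from left to right, is an 8 pi electrocyclic ring closure of an octatetraene. The barrier is counted from the lowest conformer of the tetraene; the reactant end of the computed path is a coiled form of the chain that lies above that conformer, so a height counted from that end is smaller and is not the barrier of the reaction.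

The saddle point and the minima on both sides were optimised at B3LYP-D3(BJ)/def2-SVP, and every other level you meet here is a single point on those structures. How high is the barrier to this closure, and how far does the number differ from level to level? Let us take the levels one at a time.

Unless the sentence names something else, read every energy as electronic energy at B3LYP-D3(BJ)/def2-SVP in the gas phase and every barrier as measured from the reactant at its lowest located minimum. Start with the level of the optimisation. For the closure, the calculation gives a 10.2 kcal/mol barrier at B3LYP-D3(BJ)/def2-SVP in the gas phase, in electronic energy, above the reactant at its lowest located minimum. And the step from chain to ring as a whole? It comes with a reaction energy of -15.8 kcal/mol at B3LYP-D3(BJ)/def2-SVP in the gas phase, in electronic energy, between the reactant and the product, each at its lowest located minimum.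

Now turn to M06-2X/6-311+G(d,p). What does the saddle point come to there? You find a 12.2 kcal/mol barrier at M06-2X/6-311+G(d,p)//B3LYP-D3(BJ)/def2-SVP in the gas phase, in electronic energy, above the reactant at its lowest located minimum. The ring product then stands at a reaction energy of -18.1 kcal/mol at M06-2X/6-311+G(d,p)//B3LYP-D3(BJ)/def2-SVP in the gas phase, in electronic energy, between the reactant and the product, each at its lowest located minimum. What is the shift? Set against B3LYP-D3(BJ)/def2-SVP, M06-2X/6-311+G(d,p)//B3LYP-D3(BJ)/def2-SVP raises the barrier, counted from the reactant at its lowest located minimum, by 2.0 kcal/mol; both barriers are in electronic energy in the gas phase.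

Take one more level, ωB97X-D/def2-TZVP. On the same structures, the closure carries a 13.3 kcal/mol barrier at ωB97X-D/def2-TZVP//B3LYP-D3(BJ)/def2-SVP in the gas phase, in electronic energy, above the reactant at its lowest located minimum. For the ring product, you get a reaction energy of -18.6 kcal/mol at ωB97X-D/def2-TZVP//B3LYP-D3(BJ)/def2-SVP in the gas phase, in electronic energy, between the reactant and the product, each at its lowest located minimum. And the shift this time? Set against B3LYP-D3(BJ)/def2-SVP, ωB97X-D/def2-TZVP//B3LYP-D3(BJ)/def2-SVP raises the barrier, counted from the reactant at its lowest located minimum, by 3.1 kcal/mol; both barriers are in electronic energy in the gas phase.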